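The groups next to the metal come first, and here is the step that holds them: `[CoH:1]<-1(<-[CH2:3]=[CH:4]1CC/C(=N\N=C1\SCC(=O)N1C(c1ccccc1)=O)C)(<-[P:5](C)(C)C)(<-[C-]#[O+])<-[C-]#[O+]>>[Co:1](<-[P:5](C)(C)C)(<-[C-]#[O+])(<-[C-]#[O+])[C@H:4](CC/C(C)=N\N=C1/N(C(=O)CS1)C(c1ccccc1)=O)[CH3:3]`. Arrows mark ligand atoms that lend electrons to the metal, and arrows from neighbouring carbons stand together for one side-on hold. In the starting complex Co1 holds trimethylphosphine and two carbon monoxide ligands. Co1 holds H1 as a hydride as well, along with the terminal alkene C3-C4. From C4 a methylene chain runs to an azine, and the azine ends on a ring holding sulfur, nitrogen and a carbonyl, with a benzoyl group on that nitrogen. All of this far end rides along unchanged in both drawings. The change drawn is an insertion of an alkene into a cobalt-hydrogen bond that gives the branched alkyl. Which atoms move? C3-H1 forms while Co1-H1 and Co1-C3 turn into an agostic contact. In the end drawing C3 is a methyl group on C4, and C4 is a stereocentre bonded to Co1, its hydrogen, the methyl group and the chain.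

The drawing leaves some things open. Where does the phosphine sit on the metal? On Co1, P5 starts opposite H1. How does the alkene lie before the hydrogen moves? At the start the alkene lies across the line from Co1 to H1, so its turn is part of the climb. Which spin state goes with this cobalt? The complex was taken as a singlet throughout. What keeps H1 near the metal once it is on C3? At the end H1 and C3 are held by Co1 in an agostic contact that is not drawn.

Both geometries and energies were computed with OrbMol v2, which is a neural network potential; OrbMol v2 aims to copy ωB97M-V/def2-TZVPD; a small network taught at that level on similar steps corrected both geometries and energies. Now the shape at the three points, starting with the travelling hydrogen. Co1-H1 runs from 1.46 Å through 1.50 Å at the saddle to 1.75 Å. C3-H1 runs from 1.61 Å in the transition structure to 1.16 Å after the step. At the saddle point Co1-C3 is 2.10 Å; it is 2.05 Å before the step and 2.20 Å after the step. Next come the alkene carbons. C4-C3 is 1.41 Å at the saddle point, against 1.40 Å before the step and 1.51 Å after the step. Co1-C4 goes from 2.06 Å in the transition structure to 1.95 Å after the step. At the transition state the angle C4-Co1-H1 comes to 87°. The angle Co1-H1-C3 measures 85° in the transition structure. Last of the lengths is the phosphine. Co1-P5 passes from 2.22 Å before the step to 2.17 Å at the saddle point and to 2.20 Å after the step.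

On to the energies. Barriers are counted from the starting form, as gas-phase electronic energy. The climb to the saddle point is a 9.3 kcal/mol barrier. The barrier is that of one initial conformer. Counted from the start, the final form is 1.5 kcal/mol higher. Zero-point energy is left out of the electronic energies, while a hydrogen moves in this step. Forms with the ligands rearranged were not computed. The earlier and later steps of the cycle were left out. The drawing fixed which carbon ends on cobalt, and the calculation did not choose it.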